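`C=[CH:3][O:9][CH2:5][O:7]N`

The ring in which the bonds change has four atoms at the saddle point, C3, O9, C5 and O7, and the step as drawn is `C=[CH:3][O:9][CH2:5][O:7]N>>[O:9]=[CH2:5].C=[CH:3][O:7]N`. Sorted by what happens to the bonds, this step stands with steps that start from one molecule, from two public data sets, recomputed at one level, in which likewise a carbon-oxygen bond forms, two carbon-oxygen bonds break and a carbon-oxygen single bond becomes a double bond. Membership goes by the changing bonds and by which of them share an atom, not by what else the molecule bears; the largest member has 10 non-hydrogen atoms.

What is the starting molecule? It is the open chain `C=[CH:3][O:9][CH2:5][O:7]N`, with two oxygens joined through the methylene carbon C5, which bears two hydrogens. O9 links C5 to C3, and O7 links C5 to the nitrogen of an amino group. C3 is the inner carbon of a vinyl group: it bears one hydrogen and the double bond to a terminal methylene carbon.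

Which bonds change? C3-O9 breaks and C5-O7 breaks. C3-O7 forms, the new link between the vinyl carbon and the oxygen that bears the amino group. C5-O9 rises to a double bond.

What are the products? There are two molecules: formaldehyde, `[O:9]=[CH2:5]`, in which C5 bears O9 and two hydrogens, and `C=[CH:3][O:7]N`, in which C3 bears O7 in place of O9.

One level throughout, B3LYP-D3(BJ)/def2-SVP, gas phase, geometries and harmonic frequencies included; in this class one molecule passes through the saddle point; each barrier is taken from the minimum at the reactant end of the path. The zero-point energy is the vibrational energy left at absolute zero; the saddle point's share less the starting point's is added to the electronic barrier. In electronic energy the barrier is 71.4 kcal/mol, with zero-point energy 68.6 kcal/mol: this step's correction comes to -2.8 kcal/mol. 110 steps of the class are counted: their median correction is -2.7 kcal/mol, and four of five run from -3.4 kcal/mol to -1.6 kcal/mol; this step's correction lies inside that range. Taking 2.7 kcal/mol off the electronic barrier of each of these steps gave the one with zero-point energy to within 1.1 kcal/mol in at least four cases in five: the margin to keep. On this step the rule predicts 68.7 kcal/mol, the calculation finds 68.6 kcal/mol, 0.1 kcal/mol away, inside the margin.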